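`C[C:5](Cl)=[C:8]=O.CC[C:4](C)=[C:3]=O`

Methyl and chlorine sit on C5, and ethyl and methyl sit on C4, in the two molecules of `C[C:5](Cl)=[C:8]=O.CC[C:4](C)=[C:3]=O>>CC[C@:4]1(C)[C:8](=O)[C@@:5](C)(Cl)[C:3]1=O`.

The step drawn here, read from left to right, is a [2+2] cycloaddition of two ketenes to a cyclobutane-1,3-dione.

What do the other two reacting atoms carry? C8 and C3 are the central carbons of their ketenes. C8 is double-bonded to C5 and to an oxygen, and C3 is double-bonded to C4 and to an oxygen; neither bears any further group.

Which bonds are new? Two bonds form, C5-C3 and C8-C4. Each joins the substituted carbon of one ketene to the central carbon of the other.

What becomes of the carbon-carbon double bonds of the ketenes? C5-C8 drops to a single bond, and C4-C3 drops to a single bond.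

What does the product look like? Its ring has four atoms, C4, C8, C5 and C3, linked in that sequence. C4 and C5 are each drawn with a defined configuration.

The structures are the gas-phase ones throughout, and a solvent model is laid on them in single-point calculations; every barrier is taken from the separated molecules; one level serves throughout, B3LYP-D3(BJ)/def2-SVP, and the energies are electronic.

This step's barrier is 15.5 kcal/mol in the gas phase and 12.7 kcal/mol in a conductor-like polarizable continuum model of acetonitrile: a change of -2.8 kcal/mol.

Among the steps counted for the class, 45 in all, this change of medium moves the barrier by -4.7 kcal/mol in the median; -6.5 kcal/mol to -3.3 kcal/mol covers eight of ten steps; this step is not one of the counted; it lies above that span.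

Turning to a further step of this class, the barrier in the gas phase less 4.7 kcal/mol serves as the estimate of the one in the conductor-like model of acetonitrile; the margin on that is 1.8 kcal/mol, the span's greatest distance from the median; what the margin covers is the shift's spread among the counted steps, not a model's error.

Carried out on this step, the rule gives 15.5 kcal/mol less 4.7 kcal/mol, that is 10.8 kcal/mol; the calculation in the conductor-like model of acetonitrile gives 12.7 kcal/mol; the gap, 1.9 kcal/mol, lies outside the margin; with nothing taken off the gap would be 2.8 kcal/mol.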